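Student: How does the thiolate displace the bromide here, and how high is the hill it has to cross?

Let us begin with what the drawings show. The whole step is `C[S-:8].COC(=O)[CH2:5][Br:1]>>COC(=O)[CH2:5][S:8]C.[Br-:1]`. Partner A is `C[S-:8]`, which bears S8, and partner B is `COC(=O)[CH2:5][Br:1]`, which bears Br1 and C5. S8 carries a formal negative charge and one methyl group, nothing else. C5 is a methylene carbon bonded to Br1 on one side and to the carbonyl carbon of a methyl ester group on the other. Two bonds change: S8-C5 forms and C5-Br1 breaks, and the bromine leaves as an anion, so the negative charge passes from sulfur to bromine.

What would one expect from the structures alone? The forecaster pictured sulfur approaching C5 opposite the bromine. It reasoned that a soft nucleophile and a soft leaving group should be well paired. The forecaster argued that the neighbouring carbonyl should stabilise the transition state, and it thought that the polar medium would stabilise the separate anion more than the transition state. The forecaster concluded that the barrier should lie in the low range for displacements of this kind. For the geometry, the forecaster expected the bond to bromine to be clearly stretched and the bond to sulfur to be still long. The forecaster judged that the bond order to the large sulfur would develop gradually at long distance, so it expected the breaking bond to be slightly further along.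

Now the saddle point itself. The optimised structure has S8-C5 at 2.76 Å and C5-Br1 at 2.23 Å at the transition state, and for reference the path starts with C5-Br1 measuring 2.02 Å at the reactant end of the path and ends with S8-C5 measuring 1.83 Å at the product end of the path. On the sulfur side, the blind forecast of 2.50 Å for S8-C5 at the transition state came out 0.26 Å too short. The forecast of 2.45 Å for C5-Br1 came out 0.22 Å too long.

How far has each bond come? A word on the yardstick: the bond orders are of Wiberg's kind, in the IAO basis and the charges are IAO charges, at B3LYP-D3(BJ)/ma-def2-SVP (with p functions on hydrogen). By that yardstick S8-C5 has covered 19% of the way to its product bond order at the transition state, and C5-Br1 has covered 27% of the way to its product bond order. As to which of the two is further, the blind forecast that C5-Br1 would be further along than S8-C5 at the transition state has the numbers leaning in its favour: they put C5-Br1 ahead, though not by enough on every measure for a firm call. Where between the two ends does this geometry lie? The saddle point is early, and the path runs in one stage.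

Only now the height. The convention is this: what follows is electronic energy at ωB97M-V/def2-TZVP on geometries from B3LYP-D3(BJ)/ma-def2-SVP (with p functions on hydrogen) in a conductor-like polarizable continuum model of acetonitrile wherever nothing else is named, with each barrier counted from the separated molecules; the geometries were optimised in that medium too. The calculation finds a 1.3 kcal/mol barrier in electronic energy above the separated molecules at ωB97M-V/def2-TZVP//B3LYP-D3(BJ)/ma-def2-SVP (with p functions on hydrogen) in a conductor-like polarizable continuum model of acetonitrile. Regarding that height, the blind forecast of 10.0 kcal/mol for the barrier in electronic energy above the separated molecules at ωB97M-V/def2-TZVP//B3LYP-D3(BJ)/ma-def2-SVP (with p functions on hydrogen) in a conductor-like polarizable continuum model of acetonitrile came out 8.7 kcal/mol too high. Beyond the saddle point the step ends with a -43.6 kcal/mol reaction energy in electronic energy between the separate, relaxed molecules of the two sides at ωB97M-V/def2-TZVP//B3LYP-D3(BJ)/ma-def2-SVP (with p functions on hydrogen) in a conductor-like polarizable continuum model of acetonitrile.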